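In `C[C:2](O)=[O:1].N[N:3]=[CH2:4]>>C[C:2]1(O)[O:1][CH2:4][N:3]1N`, the bonds C2-N3 and O1-C4 have to be made while C2-O1 and C4-N3 give up their double-bond character: what is this step, and what should I allow for on its barrier?

A class here gathers steps in which the same bonds change; in this step a carbon-nitrogen bond forms, a carbon-oxygen bond forms, a carbon-nitrogen double bond becomes a single bond and a carbon-oxygen double bond becomes a single bond; its fellow members are steps that start from two molecules, from a public data set, recomputed here. The class takes in which changing bonds share an atom and leaves out all else in a structure; in size the members go up to 9 non-hydrogen atoms.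

Two bonds form, C2-N3 and O1-C4, and each runs from one molecule to the other. One molecule is acetic acid: C2 is its carboxyl carbon, carrying a methyl group, a hydroxyl group and the double bond to O1, the carbonyl oxygen. The other is the hydrazone of formaldehyde: C4 is a methylene end, joined by a double bond to N3, and N3 carries an amino group. C2-N3 links the carboxyl carbon to the nitrogen of the hydrazone, and O1-C4 links the carbonyl oxygen to the methylene carbon. C2-O1 drops to a single bond, and C4-N3 drops to a single bond. At the saddle point the reacting atoms form a ring of four atoms. What is new in the product is a four-membered ring of C2, O1, C4 and N3: C2 now bears the methyl and hydroxyl groups beside O1 and N3, C4 is a methylene group between O1 and N3, and N3 bears its amino group beside C2 and C4.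

The geometries come from B3LYP-D3(BJ)/def2-SVP; the barriers, electronic energies in the gas phase, count from the separated molecules. 54.5 kcal/mol at B3LYP/def2-SVP, 49.7 kcal/mol at B3LYP-D3(BJ)/def2-SVP: this step's barrier moves by -4.8 kcal/mol between the two. That move has a median of -4.7 kcal/mol in its class (88 steps computed alike) and runs from -5.9 kcal/mol to -3.9 kcal/mol in eight of ten: this step lies inside that span. The barrier at B3LYP-D3(BJ)/def2-SVP of a next step computed alike is estimated by its barrier at B3LYP/def2-SVP with the class's median added, give or take 1.2 kcal/mol: eight of ten or more of the counted steps lay inside. With nothing added this step's barriers at B3LYP/def2-SVP and at B3LYP-D3(BJ)/def2-SVP lie 4.8 kcal/mol apart; the sum with the median, 49.8 kcal/mol, is 0.1 kcal/mol off, within the allowance. This step is itself among the 88 steps counted.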